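`C/[CH:4]=[C:6](\O)[CH:5]=[C:8]=N`

Four atoms carry every change in this step: C4, C6, C5 and C8. I start there. The chain is `C/[CH:4]=[C:6](\O)[CH:5]=[C:8]=N`. C4 has the methyl group. C6 has the hydroxyl group. C5 links C6 to C8, and C8 holds a double bond to nitrogen as well.

The product is `[H]/N=[C:8]1/[CH:5]=[C:6](O)[CH:4]1C`. What has to happen? C4 and C8 are the two ends of the chain of four carbons. C4-C8 forms. That closes a ring of four carbons in the product. C6-C4 drops to a single bond. C6-C5 rises to a double bond. C5-C8 drops to a single bond. The nitrogen keeps its double bond to C8 and stays outside the ring. No bond breaks as drawn. One bond forms. At the saddle point the reacting atoms form a ring of four atoms.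

Now the energies. I fix the convention once: unless something else is named, an energy here is an electronic energy at B3LYP-D3(BJ)/def2-SVP in the gas phase, and a barrier is counted from the minimum at the reactant end of the path. The saddle point and the minima on both sides were optimised at that level. Every other level is a single point on those structures.

How high is the barrier at the geometry's own level? The optimised path has a barrier in electronic energy above the minimum at the reactant end of the path at B3LYP-D3(BJ)/def2-SVP in the gas phase that comes to 25.1 kcal/mol. And where does the product end lie? The same calculation yields a reaction energy in electronic energy between the minima at the two ends of the path at B3LYP-D3(BJ)/def2-SVP in the gas phase that comes to -2.5 kcal/mol.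

What happens when the dispersion term is taken away? I keep the basis set. I get a barrier in electronic energy above the minimum at the reactant end of the path at B3LYP/def2-SVP//B3LYP-D3(BJ)/def2-SVP in the gas phase that comes to 25.8 kcal/mol. For the term itself, at B3LYP-D3(BJ)/def2-SVP, in electronic energy, the D3(BJ) dispersion term moves the barrier, counted from the minimum at the reactant end of the path, by 0.7 kcal/mol, which counts as about the same. For the two ends of the path there is a reaction energy in electronic energy between the minima at the two ends of the path at B3LYP/def2-SVP//B3LYP-D3(BJ)/def2-SVP in the gas phase that comes to -1.9 kcal/mol.

Next I change level altogether. How does the number move? The single points show a barrier in electronic energy above the minimum at the reactant end of the path at M06-2X/def2-TZVP//B3LYP-D3(BJ)/def2-SVP in the gas phase that comes to 27.9 kcal/mol. As for the shift, set against B3LYP-D3(BJ)/def2-SVP, M06-2X/def2-TZVP//B3LYP-D3(BJ)/def2-SVP raises the barrier, counted from the minimum at the reactant end of the path, by 2.8 kcal/mol, both in electronic energy in the gas phase. The ends of the path are separated by a reaction energy in electronic energy between the minima at the two ends of the path at M06-2X/def2-TZVP//B3LYP-D3(BJ)/def2-SVP in the gas phase that comes to -2.8 kcal/mol.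

One level remains. I take the reaction energy this time at the start, and it is a reaction energy in electronic energy between the minima at the two ends of the path at ωB97M-V/def2-TZVP//B3LYP-D3(BJ)/def2-SVP in the gas phase that comes to -5.1 kcal/mol. For the climb I find a barrier in electronic energy above the minimum at the reactant end of the path at ωB97M-V/def2-TZVP//B3LYP-D3(BJ)/def2-SVP in the gas phase that comes to 26.5 kcal/mol. Against the geometry's own level, set against B3LYP-D3(BJ)/def2-SVP, ωB97M-V/def2-TZVP//B3LYP-D3(BJ)/def2-SVP raises the barrier, counted from the minimum at the reactant end of the path, by 1.4 kcal/mol, both in electronic energy in the gas phase.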